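`Br[C:9]([CH:2]=[CH2:8])=[CH2:6].C[C:1](C1CC1)=[S:3]>>C[C@:1]1(C2CC2)[CH2:8][CH:2]=[C:9](Br)[CH2:6][S:3]1`

`N#C[C:9]([CH:2]=[CH2:8])=[CH2:6].C[C:1](C1CC1)=[S:3]>>C[C@:1]1(C2CC2)[CH2:8][CH:2]=[C:9](C#N)[CH2:6][S:3]1`

Each of the two reactions drawn here, read from left to right, is a hetero-Diels-Alder reaction of a diene with a thiocarbonyl compound.

Both reactions, the bromo member and the cyano member alike, share one partner: the thiocarbonyl compound, whose C1 carries a methyl group and a cyclopropyl ring and is double-bonded to S3. The diene of each member is a chain of four carbons in the sequence C8, C2, C9, C6, with one double bond joining C8 to C2 and another joining C9 to C6. In both members two bonds form: C8-C1 joins a methylene end of the diene to the thiocarbonyl carbon, and C6-S3 joins the other methylene end to sulfur. No connection between atoms is broken outright. Among the drawn double bonds, C1-S3, C8-C2 and C9-C6 each drop to a single bond, and C2-C9 rises to a double bond. The one group that is changed stands on C9: a bromine atom in the bromo member, a cyano group in the cyano member. C9 takes part in neither new bond, and it is bonded directly to C6, an atom that gains one. Each product is a ring of six atoms, C1, C8, C2, C9, C6 and S3, with methyl and cyclopropyl on C1 and the changed group on C9.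

Both members' barriers are counted from the separated molecules; no structure is optimised anew in the solvent model: the geometries are the gas-phase ones; all barriers here are electronic energies from one level, B3LYP-D3(BJ)/def2-SVP; which barrier is the lower is said only for gaps over 1.0 kcal/mol.

In the gas phase one finds a barrier of 8.7 kcal/mol for the bromo member and of 7.9 kcal/mol for the cyano member: the two lie 0.8 kcal/mol apart, too close to call.

The bromo member's barrier stands at 9.7 kcal/mol and the cyano member's at 8.5 kcal/mol in a conductor-like polarizable continuum model of acetonitrile: the cyano member has the lower barrier, by 1.2 kcal/mol.

The change from the gas phase to the conductor-like model of acetonitrile moves the bromo member's barrier by +1.0 kcal/mol and the cyano member's by +0.6 kcal/mol; the cyano member's barrier less the bromo member's makes a gap of -0.8 kcal/mol before the change and of -1.2 kcal/mol after, a move of 0.4 kcal/mol.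

Across 80 counted pairs of 107 reactions in this class, the sizes of the moves have these medians: 0.8 kcal/mol for a barrier, 0.4 kcal/mol for a gap; for eight of ten gaps the move is 0.7 kcal/mol or less; of the 57 pairs with a called gap in the gas phase the order is the same in the conductor-like model of acetonitrile for 55, the other way round for none and too close to call for 2; this pair is among those counted.

Should a further pair of this class come up, take the gap in the gas phase as the estimate of the gap in the conductor-like model of acetonitrile, usually to within 0.7 kcal/mol; against a gap's 0.4 kcal/mol, a barrier's own median move is 0.8 kcal/mol: twice as much or more; none of these numbers says how accurate the continuum model is.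

The gap of this pair moves by 0.4 kcal/mol, which lies within the 0.7 kcal/mol that covers eight cases of ten; too close to call in the gas phase, the pair's order is called in the conductor-like model of acetonitrile: the cyano member has the lower barrier.

How often such an estimate holds was counted on some computed cases of the class; for further cases it may hold less often.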